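`COC(OC)[C@H](C)[c:9]1[n:5][s:6][c:4](=O)[o:8]1>>COC(OC)[C@H](C)[C:9]#[N+:5][S-:6].O=[C:4]=[O:8]`

`CCOC(=O)[C@H](C)[c:9]1[n:5][s:6][c:4](=O)[o:8]1>>CCOC(=O)[C@H](C)[C:9]#[N+:5][S-:6].O=[C:4]=[O:8]`

The two reactions shown share their class: either one, taken from left to right as drawn, is a loss of carbon dioxide from a 1,3,4-oxathiazol-2-one to a nitrile sulfide.

One group separates the two reactions: where the dimethoxymethyl member has a carbon bearing two methoxy groups and one hydrogen, the ethoxycarbonyl member has an ester carbon, double-bonded to one oxygen and single-bonded to an ethoxy oxygen. On the left-hand side of each reaction stands one molecule, a five-membered ring of C9, N5, S6, C4 and O8, with a carbonyl oxygen outside the ring on C4. On the right-hand side stand two molecules: an open chain ending in C9, N5 and S6, and carbon dioxide, made up of C4, O8 and the carbonyl oxygen. Two ring bonds are gone on the right-hand side, C9-O8 and S6-C4. C9-N5, a double bond in the ring as drawn, is a triple bond in the open chain, with a formal positive charge on N5 and a formal negative charge on S6. C4-O8 rises to a double bond. The changed group stands on none of the atoms whose bonds change, and next to none of them. On both sides of each reaction it is attached to a carbon that also bears a methyl group and a hydrogen, and that carbon is bonded to C9.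

One definition serves both members: right-hand side less left-hand side, taken between the separate, relaxed molecules of the two sides; lower means further towards the negative; at 1.0 kcal/mol or less apart, two reaction energies are too close to call; structures are not part of the comparison: reactants and products are the gas-phase ones in both media; neither the kind of energy nor the level changes: each number is an electronic reaction energy at B3LYP-D3(BJ)/def2-SVP.

The reaction energies in the gas phase are 15.2 kcal/mol (the dimethoxymethyl member) and 17.4 kcal/mol (the ethoxycarbonyl member), so that the dimethoxymethyl member lies 2.2 kcal/mol lower.

Taken in a conductor-like polarizable continuum model of toluene, the reaction energy is 14.1 kcal/mol in the dimethoxymethyl member's case and 15.7 kcal/mol in the ethoxycarbonyl member's; the dimethoxymethyl member's reaction energy is the lower of the two, by 1.6 kcal/mol.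

The difference, the ethoxycarbonyl member's reaction energy less the dimethoxymethyl member's, is what a formal exchange would cost or give: the ethoxycarbonyl member's reaction forwards together with the dimethoxymethyl member's backwards.

The step from the gas phase to the conductor-like model of toluene changes the reaction energy of the dimethoxymethyl member by -1.1 kcal/mol and that of the ethoxycarbonyl member by -1.7 kcal/mol; the difference between the two changes by 0.6 kcal/mol, from +2.2 kcal/mol to +1.6 kcal/mol.

From 157 reactions of this class 189 pairs were formed and counted: this change of medium shifts a reaction energy by 1.2 kcal/mol and the difference within a pair by 0.2 kcal/mol, median sizes; in eight pairs out of ten the difference changes by at most 0.4 kcal/mol; for the 50 pairs that can be ranked in the gas phase, the ranking in the conductor-like model of toluene is the same in 37, reversed in none and too close to call in 13; that count includes this pair.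

On a further pair from this class, the difference in the conductor-like model of toluene can be put equal to the one in the gas phase, a rule that is off by 0.4 kcal/mol or less eight times out of ten; the ranking is kept in 37 of 50 ranked pairs; single reaction energies are shifted at least twice as much, 1.2 kcal/mol against 0.2 kcal/mol in the median; the counts compare one setting with the other and give no verdict on the continuum model.

For this pair the rule is off by 0.6 kcal/mol, a miss outside the 0.4 kcal/mol that covers eight pairs in ten; and the dimethoxymethyl member keeps the lower reaction energy from the gas phase to the conductor-like model of toluene.

How often such an estimate holds was counted on some computed cases of the class; for further cases it may hold less often.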